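`CC(=O)[C:6]#[N+:8][O-:3].C[C:9]1=[CH:1]CCC1=O`

Before any number is trusted, it has to be clear which atoms take part. The reacting atoms make a ring of five: C6, N8 and O3 from one partner, C9 and C1 from the other. The three-atom partner is `CC(=O)[C:6]#[N+:8][O-:3]`, a chain in which C6 carries an acetyl group, N8 bears a formal positive charge and O3 a formal negative one. The other partner is `C[C:9]1=[CH:1]CCC1=O`, a five-membered carbon ring with a ketone group; C9 carries a methyl group and sits next to the carbonyl carbon, while C1 carries a hydrogen. The product is `CC(=O)[C:6]1=[N:8][O:3][C@:9]2(C)C(=O)CC[C@H:1]12`, in which a second five-membered ring shares the C1-C9 edge with the carbon ring.

What must happen can be read from the drawings. C6-C1 forms and O3-C9 forms. C6-N8 drops to a double bond, and C1-C9 drops to a single bond. Nothing breaks outright.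

That leaves open what the drawings do not tell. Do the two new bonds close together or one after the other? Where on the path does the transition state lie? How high is the barrier?

Two conventions have to be settled before a single figure means anything. On the bookkeeping of bonds, the charges are IAO charges and the bond orders are of Wiberg's kind, in the IAO basis. On the energies, energies are given in electronic energy at B3LYP-D3(BJ)/def2-SVP in the gas phase, unless something else is named, and a barrier is counted from the complex of the two partners.

Now the walk begins at the reactant end, and the thing to check there is how close each carbon of the ring ketone stands to its future neighbour. In the calculation, 4% into the stretch of the path in which the bonds change, the electronic energy at B3LYP-D3(BJ)/def2-SVP in the gas phase stands at 8.3 kcal/mol above the complex of the two partners; C6-C1 is 2.43 Å long (bond order 0.09), O3-C9 is 2.79 Å long (0.04).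

The next thing a doubter wants is the location of the top. According to the computed path, the transition state lies at 24% of the stretch of the path in which the bonds change. What do the two contacts look like close to that place, and what is the energy there? The optimised path has a point nearby: 25% into the stretch of the path in which the bonds change, the electronic energy at B3LYP-D3(BJ)/def2-SVP in the gas phase stands at 11.4 kcal/mol above the complex of the two partners; C6-C1 is 2.13 Å long (bond order 0.31), O3-C9 is 2.60 Å long (0.13).

How much weight can one figure for the height bear? The path's own level yields a barrier of 11.4 kcal/mol in electronic energy above the complex of the two partners at B3LYP-D3(BJ)/def2-SVP in the gas phase. A second treatment of the same geometries comes to a barrier of 14.5 kcal/mol in electronic energy above the complex of the two partners at ωB97M-V/def2-TZVP//B3LYP-D3(BJ)/def2-SVP in the gas phase.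

Then the question of sequence, which needs a criterion that covers the whole path. As for that, along the path C6-C1 changes before O3-C9. The markers behind it can be named as well: C6-C1 is half changed at 35% of the stretch of the path in which the bonds change, and O3-C9 is half changed at 64% of that stretch.

What remains is the product end, where the matter to inspect is whether both ring-closing contacts have arrived at bonding distances and where the energy stands. Here 98% into the stretch of the path in which the bonds change, the electronic energy at B3LYP-D3(BJ)/def2-SVP in the gas phase stands at 29.7 kcal/mol below the complex of the two partners; C6-C1 is 1.52 Å long (bond order 0.97), O3-C9 is 1.64 Å long (0.78).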